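`C[NH:8][CH2:6][N:3](C)[N:1]=O`

A: Begin with the ring in which the bonds change. At the saddle point the reacting atoms N1, N3, C6, N8 and H8 form a ring of five atoms. The starting molecule is `C[NH:8][CH2:6][N:3](C)[N:1]=O`.

B: Walk me round that ring, bond by bond.

A: H8 sits on the amine nitrogen N8. N8 is bonded to the methylene carbon C6, C6 to N3, and N3 to the nitroso nitrogen N1. The ring is completed where H8 reaches N1. N1-H8 forms and N8-H8 breaks. C6-N3 breaks, so the molecule parts into two fragments. C6-N8 and N3-N1 rise to double bonds, and outside the ring the bond from N1 to oxygen drops to a single bond.

B: And what are the fragments?

A: One is the imine `[CH2:6]=[N:8]C`. The other is `C/[N:3]=[NH+:1]\[O-]`, in which N1 carries the former H8 and a formal positive charge while the oxygen carries the negative one.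

B: Six bonds change in the same step, then. Where were the geometries found?

A: The saddle point and the minima on both sides were optimised at B3LYP-D3(BJ)/def2-SVP. Every other level is a single point on those geometries.

B: Then my questions are these. How high is the barrier at the geometry's own level? How much does the number move when the level changes? What is the energy counted from?

A: On the convention, barriers are counted from the minimum at the reactant end of the path; unless something else is named they are given in electronic energy, in the gas phase, at B3LYP-D3(BJ)/def2-SVP.

B: Good. Now the barriers, level by level.

A: According to the calculation, the barrier in electronic energy above the minimum at the reactant end of the path in the gas phase, always with the saddle point and the minima on both sides as optimised at B3LYP-D3(BJ)/def2-SVP, comes to 38.6 kcal/mol at B3LYP-D3(BJ)/def2-SVP, 38.1 kcal/mol at B3LYP/def2-SVP and 44.3 kcal/mol at M06-2X/def2-TZVP.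

B: What of the reaction energies?

A: For the geometry's own level the calculation gives a reaction energy in electronic energy between the minima at the two ends of the path at B3LYP-D3(BJ)/def2-SVP in the gas phase that comes to 17.4 kcal/mol. The next level yields a reaction energy in electronic energy between the minima at the two ends of the path at B3LYP/def2-SVP//B3LYP-D3(BJ)/def2-SVP in the gas phase that comes to 15.2 kcal/mol. The third yields a reaction energy in electronic energy between the minima at the two ends of the path at M06-2X/def2-TZVP//B3LYP-D3(BJ)/def2-SVP in the gas phase that comes to 20.5 kcal/mol.

B: Then the shifts of the barrier against the geometry's own level, in the same order of levels.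

A: The calculation finds that, in electronic energy in the gas phase, the change from B3LYP-D3(BJ)/def2-SVP to B3LYP/def2-SVP//B3LYP-D3(BJ)/def2-SVP moves the barrier, counted from the minimum at the reactant end of the path, by 0.4 kcal/mol, which counts as about the same.

B: And the remaining level?

A: There the calculation finds that, in electronic energy in the gas phase, the change from B3LYP-D3(BJ)/def2-SVP to M06-2X/def2-TZVP//B3LYP-D3(BJ)/def2-SVP raises the barrier, counted from the minimum at the reactant end of the path, by 5.7 kcal/mol.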